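Which bonds are made and broken in `N#CC[N:1]=[N+:5]=[N-:6].COC[C:4]#[C:2]C>>COC[c:4]1[n:1](CC#N)[n:5][n:6][c:2]1C`, and how high is the barrier of this step? As drawn, from left to right, this step is a 1,3-dipolar cycloaddition of an azide to an alkyne. The bonds to be made are N1-C4 and N6-C2, and the drawing marks none for breaking. N1 is the azide nitrogen that carries a methylene group, and this methylene carbon carries the cyano group. N5 is the central nitrogen of the azide, with a formal positive charge, and N6 is its terminal nitrogen, with a formal negative charge. In the alkyne, C4 carries a methoxymethyl group and C2 carries a methyl group. C4-C2 is drawn as a triple bond in the alkyne, and N5-N6 is drawn as a double bond in the azide. The product is a neutral triazole, a five-membered ring of N1, N5, N6, C2 and C4, in which both of these bonds are ring bonds. N1 now bears C4 as well as the cyanomethyl group, and N6 now bears C2. Both barriers are electronic energies in the gas phase, counted from the complex of the two partners, on geometries from B3LYP-D3(BJ)/def2-SVP. -2.3 kcal/mol: by so much this step's barrier moves from M06-2X/def2-TZVP, 27.2 kcal/mol, to ωB97M-V/def2-TZVP, 24.9 kcal/mol. Among the 34 steps of its class computed alike the median move is -2.3 kcal/mol; between -2.7 kcal/mol and -1.9 kcal/mol lie eight of ten: this step lies inside that span. A next step of this class computed alike: its barrier at M06-2X/def2-TZVP plus the class's median, give or take 0.4 kcal/mol, is what to expect at ωB97M-V/def2-TZVP: it held in eight of ten or more of these steps. This step's own barriers, 27.2 kcal/mol at M06-2X/def2-TZVP and 24.9 kcal/mol at ωB97M-V/def2-TZVP, differ by 2.3 kcal/mol; once the median is added the distance is 0.0 kcal/mol (the sum: 24.9 kcal/mol): within the allowance. This step is itself among the 34 steps counted.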